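`[cH:5]1[cH:7][n:9][n:10][cH:2][n:3]1.C/[CH:1]=[CH:4]/[N+](=O)[O-]`

Two bonds have to be made in this step, C7-C1 and C2-C4: `[cH:5]1[cH:7][n:9][n:10][cH:2][n:3]1.C/[CH:1]=[CH:4]/[N+](=O)[O-]>>C[C@@H:1]1[C@H:7]2[CH:5]=[N:3][C@H:2]([N:10]=[N:9]2)[C@H:4]1[N+](=O)[O-]`. The step drawn here, read from left to right, is a Diels-Alder reaction of an azine with an alkene.

No bond has to be broken outright. C1-C4 drops to a single bond. In the ring, N9-N10 rises to a double bond and C5-N3 rises to a double bond, while C7-N9, N10-C2, C5-C7 and C2-N3 each drop to a single bond.

The ring of `[cH:5]1[cH:7][n:9][n:10][cH:2][n:3]1` holds six atoms, three carbons and three nitrogens. N9 and N10 are neighbours, N3 stands between C5 and C2, and C7 and C2 lie across the ring from each other. In `C/[CH:1]=[CH:4]/[N+](=O)[O-]`, C1 bears the methyl group and C4 the nitro group. C7 is joined to C1 and C2 to C4, so the two alkene carbons become a bridge across the ring in `C[C@H:1]1[C@H:4]([N+](=O)[O-])[C@@H:2]2[N:3]=[CH:5][C@H:7]1[N:9]=[N:10]2`. In that drawn structure, C7 carries bonds to C5, N9 and C1, and C2 carries bonds to N3, N10 and C4.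

The level here is B3LYP-D3(BJ)/def2-SVP in the gas phase and the kind of energy electronic energy, save where another is named; a barrier is measured from the complex of the two partners. The charges are IAO charges and the bond orders are of Wiberg's kind, in the IAO basis.

C7 with C1 and C2 with C4 are the atoms to watch on the way up. Once 23% of the stretch of the path in which the bonds change lies behind, the electronic energy at B3LYP-D3(BJ)/def2-SVP in the gas phase has come to 17.5 kcal/mol above the complex of the two partners; C7-C1 measures 2.41 Å (bond order 0.13), C2-C4 measures 2.43 Å (0.12).

How high is the barrier of this step? The calculation arrives at a barrier in electronic energy above the complex of the two partners at B3LYP-D3(BJ)/def2-SVP in the gas phase that comes to 25.6 kcal/mol, and beside it stands a barrier in electronic energy above the complex of the two partners at ωB97M-V/def2-TZVP//B3LYP-D3(BJ)/def2-SVP in the gas phase that comes to 27.2 kcal/mol.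

Where on the path does the transition state lie? The transition state lies at 54% of the stretch of the path in which the bonds change.

How far have the two forming bonds come at that point, counted in bond order? The two forming bonds have made 44% of their change in bond order at the transition state, on average: by that measure (under 40% early, over 60% late) it is central; where it lies on the way, in per cent of the stretch, is another measure.

Does one of the two new bonds stand further along than its partner at the transition state? At the transition state, C7-C1 and C2-C4 are about equally far along.

And over the length of the path, do C7-C1 and C2-C4 change together or one after the other? Along the path C7-C1 and C2-C4 change together. Along the path the bonds change in one stage.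

Then C7-C1 and C2-C4 are the bonds to look at again. Once 76% of the stretch of the path in which the bonds change lies behind, the electronic energy at B3LYP-D3(BJ)/def2-SVP in the gas phase has come to 17.9 kcal/mol above the complex of the two partners; C7-C1 measures 1.87 Å (bond order 0.70), C2-C4 measures 1.91 Å (0.67). From the point at 76% of that stretch the energy has 22.1 kcal/mol yet to fall to the minimum at the product end of the path. For the step as drawn, the calculation finds a reaction energy of -4.2 kcal/mol in electronic energy between the minima at the two ends of the path at B3LYP-D3(BJ)/def2-SVP in the gas phase. For steps of this kind the more reliable ωB97M-V/def2-TZVP puts the reaction energy about 6 kcal/mol lower than B3LYP-D3(BJ)/def2-SVP does, which would make it about -10 kcal/mol for this step.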